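What happens between these two molecules, and what barrier does the calculation give for the step?

Start with the reaction as drawn: `C1C[N+:5]([O-:8])=[CH:1]C1.CCC[C:9]#[N:7]>>CCC[C:9]1=[N:7][C@@H:1]2CCC[N:5]2[O:8]1`. The step drawn here, read from left to right, is a 1,3-dipolar cycloaddition of a nitrone to a nitrile.

Take the nitrone, `[O-:8][N+:5]1=[CH:1]CCC1`. Its carbon C1 carries one hydrogen and a ring methylene group. Its nitrogen N5 carries the oxygen O8 and a second ring methylene group. A double bond joins N5 to C1, N5 bears a formal positive charge, and O8 bears a formal negative charge. The ring of this molecule has five atoms: N5, C1 and three methylene carbons.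

Now take the nitrile, `CCC[C:9]#[N:7]`. Its carbon C9 carries a straight propyl chain and has a triple bond to N7. N7 carries no other group.

Two bonds form between these molecules. C1-N7 is a new bond, and it joins the ring carbon of the nitrone to the nitrogen of the nitrile. O8-C9 is the other new bond, and it joins the oxygen of the nitrone to the carbon of the nitrile. C1-N5 drops to a single bond, and N7-C9 drops to a double bond.

The product, `CCC[C:9]1=[N:7][C@@H:1]2CCC[N:5]2[O:8]1`, holds a new ring closed through C1, N7, C9, O8 and N5, and this ring shares C1-N5 with the old one. C1 now bears its hydrogen, N7, N5 and a methylene group, and it is drawn as a stereocentre of one configuration. C9 bears the propyl chain and O8 and is double-bonded to N7. N5 and O8 carry no formal charge.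

Counted from the separated molecules: electronic energies, gas phase, geometries from B3LYP-D3(BJ)/def2-SVP throughout. From B3LYP-D3(BJ)/def2-SVP to ωB97M-V/def2-TZVP this step's barrier goes from 7.9 kcal/mol to 10.6 kcal/mol: by +2.7 kcal/mol. Eight of ten of the 51 steps of its class computed alike show a move between +1.7 kcal/mol and +4.0 kcal/mol, with a median of +3.2 kcal/mol: this step lies inside that span. The barrier at B3LYP-D3(BJ)/def2-SVP with the class's median added came within 1.5 kcal/mol of the barrier at ωB97M-V/def2-TZVP in eight of ten or more of these steps: allow for as much on a next step of the class. On this step itself 7.9 kcal/mol with the median added gives 11.1 kcal/mol, 0.5 kcal/mol from the 10.6 kcal/mol at ωB97M-V/def2-TZVP: within that allowance; without the median added the miss is 2.7 kcal/mol; this step is one of the 51 steps counted.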